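Start at the reactant end of the path, before any bond has started to change. What do you have in front of you? Two separate molecules, and the whole step, as drawn, runs `N#CC[N:9]=[N+:5]=[N-:6].CCOC(=O)[C:2]#[CH:7]>>CCOC(=O)[c:2]1[n:6][n:5][n:9](CC#N)[cH:7]1`. As drawn, from left to right, this step is a 1,3-dipolar cycloaddition of an azide to an alkyne.

Now take each molecule in turn. The azide is `N#CC[N:9]=[N+:5]=[N-:6]`. Read along its chain of three nitrogens. N9 is the nitrogen that carries the carbon substituent, N5 is the central nitrogen, drawn with a formal positive charge, and N6 is the terminal nitrogen, drawn with a formal negative charge. What sits on N9? A methylene group, and that methylene carries a cyano group. N5 and N6 carry no substituent.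

The alkyne is `[CH:7]#[C:2]C(=O)OCC`, ethyl propiolate. Its two reacting carbons are joined by the triple bond C7-C2. C7 is the terminal carbon and carries a hydrogen. C2 carries the ester group: the carbonyl carbon is bonded straight to C2, and the ethoxy group stands on that carbonyl carbon.

Which atoms meet? The two ends of the azide chain go to the two carbons of the alkyne. N9-C7 forms, joining the substituted nitrogen to the hydrogen-bearing carbon. N6-C2 forms, joining the terminal nitrogen to the ester-bearing carbon. That makes two new bonds, and no bond breaks.

What of the bonds already there? N9-N5, N5-N6 and C7-C2 all remain between the same atoms. On the reactant side, N9-N5 and N5-N6 are drawn as double bonds and C7-C2 as a triple bond. On the product side, all three lie within the triazole.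

That product is `CCOC(=O)[c:2]1[cH:7][n:9](CC#N)[n:5][n:6]1`. Follow its atoms around: C2, N6, N5, N9, C7, and back to C2. N9 now carries the cyanomethyl group, C2 still carries the ester group, and C7 still carries its hydrogen. C7 stands between N9 and C2. Neither the cyano group nor the ester group takes part in any bond change as drawn.

And between the two ends of the path? At the saddle point the reacting atoms form a ring of five atoms: N9, N5, N6, C2 and C7.

Counted from the complex of the two partners, the energies are electronic, at B3LYP-D3(BJ)/def2-SVP in the gas phase; how far a bond has come is measured by the share made of its change in Wiberg bond order from end to end of the path. This step's barrier is 17.5 kcal/mol and its reaction energy -72.2 kcal/mol. At the saddle point N9-C7 measures 2.10 Å (bond order 0.31) and N6-C2 measures 2.28 Å (bond order 0.25). 22%: so far, on the mean, the two forming bonds have come at the saddle point; over 145 steps of the class, computed alike, the median is 22%, and the middle eight tenths run from 21% to 24%: this step lies at that median. These steps split at their median reaction energy, -66.6 kcal/mol: the more downhill half has its saddle points at a median of 21%, the other half at 22%: within a point of each other: in this class the two halves do not part; this step is of the more downhill half. The 87 classes computed alike, cut in three by their median reaction energies: in the most downhill third (-107.9 kcal/mol to -31.5 kcal/mol) the classes' saddle points lie at a median of 27%, in the middle third at 39%, in the third at the uphill end (-9.5 kcal/mol to +39.7 kcal/mol) at 51%; this step's class, at -66.6 kcal/mol, is of the first third; for related steps textbooks know this direction, the more downhill the earlier the saddle point, as the Hammond postulate. Within 2 points of the median of this step's class: there lie eight of ten or more of its steps, and so much a next step of the class has to allow for.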